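How far can one get on this step from the structures alone: `FC(F)(F)[C:6]([O:2][C@@H:9](c1ccoc1)[CH:1]=[CH2:7])=[NH:5]>>FC(F)(F)[C:6](=[O:2])[NH:5][CH2:7]/[CH:1]=[CH:9]\c1ccoc1`?

The forecaster could see the structures, the bonds that change, the level and the medium, and it could see no number of the calculation. So let us read the structures as it did. In the reactant, C9 carries the furan ring, O2 and C1, and C1 is double-bonded to the terminal carbon C7. O2 is joined to C6, and C6 carries the trifluoromethyl group and a double bond to N5. In the product, C6 carries O2 as a carbonyl and is joined to N5, N5 is joined to C7, and C1 is double-bonded to C9.

The step drawn here, read from left to right, is a [3,3]-sigmatropic rearrangement of an allylic imidate to an amide (the Overman type).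

As drawn, N5-C7 forms and O2-C9 breaks. C6-O2 rises to a double bond and N5-C6 drops to a single bond. C9-C1 rises to a double bond and C1-C7 drops to a single bond. The reacting atoms O2, C6, N5, C7, C1 and C9 make up a ring of six atoms.

From these structures the forecaster reasoned that the swap of bonds would pay strongly: a carbon-oxygen single bond and a carbon-nitrogen double bond would give way to a carbon-nitrogen single bond and a carbonyl. The forecaster reasoned that the furan ring on C9 would ease the stretching of the carbon-oxygen bond. The trifluoromethyl group should make the imidate oxygen a better leaving group. The forecaster concluded that the breaking bond should be stretched at the saddle point while the forming bond would still be long. The forecaster judged that the transition state would be central. For the barrier, the forecaster reasoned that the furan ring and the electron-poor imidate would bring it down. It thought that the chair arrangement would cost some energy in return.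

Let us turn to the calculation and take the breaking bond. The optimised reactant has O2-C9 measuring 1.45 Å at the reactant end of the path, and the saddle point has O2-C9 measuring 2.06 Å at the transition state. The forecast of 2.10 Å for O2-C9 proved 0.04 Å too long, which counts as a hit.

Now the forming bond. The saddle point shows N5-C7 measuring 2.35 Å. The forecast of 2.25 Å for N5-C7 proved 0.10 Å too short, which counts as a hit. At the close of the step we find N5-C7 measuring 1.45 Å at the product end of the path.

How far have the bonds come at the saddle point? By bond order is meant the Wiberg bond order in the IAO basis, by charge the IAO charge, at B3LYP-D3(BJ)/def2-SVP. The two bonds that form and break show an N5-C7 bond order of 0.23 at the transition state and an O2-C9 bond order of 0.30. The bonds at C6 show a C6-O2 bond order of 1.39 and an N5-C6 bond order of 1.57. The bonds at C1 show a C9-C1 bond order of 1.33 and a C1-C7 bond order of 1.60. Counted as progress, O2-C9 has made 65% of its change in bond order, and N5-C7 has made 23% of its change in bond order. On average the two forming and breaking bonds stand at 44% of their change in bond order, with a synchronicity of 0.52 at the transition state. The blind forecast that the transition state would be central holds: this is a central transition state. Comparing the two bonds, at the transition state, O2-C9 is further along than N5-C7. On the sequence, along the path O2-C9 changes before N5-C7. As for the course of the step, the path has a single stage.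

That leaves the energies. For these, here the level is ωB97M-V/def2-TZVP//B3LYP-D3(BJ)/def2-SVP in the gas phase, energies are told in free energy (harmonic, 1 M) and a barrier is measured from the minimum at the reactant end of the path, save where something else is named. The transition state computed for this step is a chair. From end to end the step comes with a reaction energy of -16.6 kcal/mol in free energy (harmonic, 1 M) between the minima at the two ends of the path at ωB97M-V/def2-TZVP//B3LYP-D3(BJ)/def2-SVP in the gas phase. The climb to the saddle point comes out as a 35.4 kcal/mol barrier in free energy (harmonic, 1 M) above the minimum at the reactant end of the path at ωB97M-V/def2-TZVP//B3LYP-D3(BJ)/def2-SVP in the gas phase. The blind forecast of 26.0 kcal/mol for the barrier in free energy (harmonic, 1 M) above the minimum at the reactant end of the path at ωB97M-V/def2-TZVP//B3LYP-D3(BJ)/def2-SVP in the gas phase proved 9.4 kcal/mol too low.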